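The forecaster could see the structures and the bonds that change, along with the level and the medium; it could see no number of the calculation. The step as drawn is `C/[CH:5]=[CH:7]\[CH:9]=[CH2:8].C/[N:3]=[CH:4]/c1cccnc1>>C[C@@H:5]1[CH:7]=[CH:9][CH2:8][C@@H:4](c2cccnc2)[N:3]1C`. As drawn, from left to right, this step is a hetero-Diels-Alder reaction of a diene with a heterodienophile. Partner A is `[CH2:8]=[CH:9]/[CH:7]=[CH:5]\C`, which bears C5, C7, C8 and C9, and partner B is `C/[N:3]=[CH:4]/c1cccnc1`, which bears N3 and C4. Two bonds form, C8-C4 and C5-N3, and the product is a six-membered ring of N3, C4, C8, C9, C7 and C5. Within that ring C5 carries a methyl group, N3 carries a methyl group and C4 carries a pyridyl ring. The carbon-nitrogen double bond between N3 and C4 drops to a single bond. C8-C9 and C7-C5 drop to single bonds, and C9-C7 rises to a double bond.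

The forecaster reasoned that partner B would be an unactivated reaction partner, with only a methyl group on N3 and a pyridyl ring on C4. It thought that the frontier-orbital gap to partner A would stay wide. The methyl group on C5 was thought to push into the forming C5-N3 bond. The forecaster also expected an entropic cost from bringing two molecules together. Each of these points should add to the barrier. The forecaster judged C4 to be the electrophilic end of partner B and expected it to pair with C8, the terminus that bears no methyl group. C8-C4 should therefore be the shorter of the two forming bonds at the transition state, and C5-N3 should be the longer. It pictured a central transition state, since both distances should still lie away from their final values while bonding should have begun.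

The calculation now takes up these questions in turn. The path has a single stage. The transition state located is endo, with the reacting atoms in a ring of six atoms. On the carbon side its optimised structure has C8-C4 at 2.30 Å at the transition state; the forecast of 2.15 Å for C8-C4 came out 0.15 Å too short, which counts as a hit. The bond to nitrogen comes out with C5-N3 at 2.01 Å. The forecast of 2.45 Å for C5-N3 came out 0.44 Å too long. The guess that C8-C4 would be the shorter of the two forming bonds did not hold. The finished ring has C8-C4 at 1.55 Å at the product end of the path and C5-N3 at 1.46 Å.

Distances alone leave open how much bonding exists at the saddle point. Charges are IAO charges and bond orders are Wiberg bond orders in the IAO basis, at B3LYP-D3(BJ)/def2-SVP. The two new contacts carry a C8-C4 bond order of 0.33 at the transition state and a C5-N3 bond order of 0.49. The carbon chain of partner A has a C9-C7 bond order of 1.46, a C8-C9 bond order of 1.45 and a C7-C5 bond order of 1.33. Partner B contributes a C4-N3 bond order of 1.46. Expressed as progress, C8-C4 has made 34% of its change in bond order, and C5-N3 has made 49% of its change in bond order. On average the two forming bonds stand at 42% of their change in bond order, and the structure has a synchronicity of 0.81 at the transition state. As for the position of this saddle point on the path, the blind forecast that the transition state would be central holds: this is a central transition state. Charge moves between the partners as well: partner A has given up 0.04 e of charge at the transition state, and partner B has taken up 0.04 e of charge at the transition state.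

What remains is the energy of the step. What follows is free energy (low modes after Grimme, 1 atm) at PBE0-D3(BJ)/def2-SVP on geometries from B3LYP-D3(BJ)/def2-SVP in the gas phase, with each barrier counted from the separated molecules, wherever nothing else is named. Between the two ends of the step the calculation places a -17.2 kcal/mol reaction energy at PBE0-D3(BJ)/def2-SVP//B3LYP-D3(BJ)/def2-SVP in the gas phase, in free energy (low modes after Grimme, 1 atm), between the separate, relaxed molecules of the two sides. At the saddle point the cost of reshaping each molecule can be separated from their mutual attraction. The electronic distortion energy of partner B at B3LYP-D3(BJ)/def2-SVP in the gas phase, 10.2 kcal/mol, is smaller than that of partner A, 36.9 kcal/mol. The two molecules in those shapes meet with an electronic interaction energy of -20.5 kcal/mol between the two distorted partners at the transition state at B3LYP-D3(BJ)/def2-SVP in the gas phase. The electronic profile carries a barrier of 26.6 kcal/mol at B3LYP-D3(BJ)/def2-SVP in the gas phase, in electronic energy, above the separated molecules. The free-energy profile carries a barrier of 41.7 kcal/mol at PBE0-D3(BJ)/def2-SVP//B3LYP-D3(BJ)/def2-SVP in the gas phase, in free energy (low modes after Grimme, 1 atm), above the separated molecules. The blind forecast of 36.0 kcal/mol for the barrier in free energy (low modes after Grimme, 1 atm) above the separated molecules at PBE0-D3(BJ)/def2-SVP//B3LYP-D3(BJ)/def2-SVP in the gas phase came out 5.7 kcal/mol too low.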